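The forecaster could see the structures, the bonds that change, the level of theory and the medium, and could see no number of the calculation. The step as drawn is `C=C(C)/[CH:3]=[CH:2]\[CH:6]=[CH:7]/[CH2:8]CC>>C=C(C)[CH2:3]/[CH:2]=[CH:6]\[CH:7]=[CH:8]\CC`. In the reactant, C8 carries H8 and an ethyl group, and C3 carries the isopropenyl group. Between these two carbons the chain runs through C7, C6 and C2, and five carbons therefore lie on the route of the hydrogen. The reactant has double bonds at C2-C3 and C7-C6, with a single bond at C6-C2, and the isopropenyl double bond stands next to C3. In the product C3 has become a methylene carbon between the isopropenyl group and C2. The bond H8-C8 breaks and the new bond H8-C3 forms. Meanwhile C2-C3 and C7-C6 drop to single bonds, while C6-C2 and C8-C7 rise to double bonds. The step drawn here, read from left to right, is a [1,5]-sigmatropic hydrogen shift.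

The forecaster reasoned that the main cost would lie in stretching two carbon-hydrogen bonds at once. It thought that the ethyl group on C8 would ease the departure of H8, since a secondary carbon-hydrogen bond should be a little weaker than a primary one. It reasoned that conjugation through the isopropenyl group would be interrupted in the product, which should cost some energy and raise the barrier a little. The forecaster pictured H8 roughly midway between C8 and C3 at the transition state. It expected H8-C3 to be marginally shorter than H8-C8. The forecaster concluded that the transition state would be central.

How high is the climb? Unless something else is named, an energy here is an electronic energy at B3LYP-D3(BJ)/def2-TZVP on geometries from B3LYP-D3(BJ)/def2-SVP in the gas phase, and a barrier is counted from the reactant at its lowest located minimum. The calculation arrives at a 37.5 kcal/mol barrier in electronic energy above the reactant at its lowest located minimum at B3LYP-D3(BJ)/def2-TZVP//B3LYP-D3(BJ)/def2-SVP in the gas phase. The blind forecast of 34.0 kcal/mol for the barrier in electronic energy above the reactant at its lowest located minimum at B3LYP-D3(BJ)/def2-TZVP//B3LYP-D3(BJ)/def2-SVP in the gas phase lies 3.5 kcal/mol under the calculated value.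

The geometry of the saddle point comes next, beginning with the bond that forms. The optimised structure has H8-C3 measuring 1.48 Å at the transition state, set against H8-C3 measuring 1.11 Å at the product end of the path. The blind forecast of 1.42 Å for H8-C3 at the transition state is 0.06 Å shorter than the calculated value and counts as a hit. The breaking bond pairs H8-C8 measuring 1.10 Å at the reactant end of the path with H8-C8 measuring 1.43 Å at the transition state. The forecast of 1.44 Å for H8-C8 is 0.01 Å longer than the calculated value and counts as a hit. H8-C3 at the transition state, 1.48 Å, is longer than H8-C8, 1.43 Å.

The electronic structure along the route of the hydrogen can now be taken atom by atom and bond by bond. Charges are IAO charges and bond orders are Wiberg bond orders in the IAO basis, at B3LYP-D3(BJ)/def2-SVP. The migrating hydrogen has 0.12 e on H8 at the reactant end of the path and 0.12 e on H8 at the transition state. The carbon that gives it up goes from -0.23 e on C8 at the reactant end of the path to -0.18 e on C8 at the transition state. The carbon that receives it goes from -0.15 e on C3 at the reactant end of the path to -0.21 e on C3 at the transition state.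

The carbon chain comes next. At the transition state the chain has a bond order of 1.38 for C8-C7 and a bond order of 1.50 for C6-C2. Its remaining two bonds have a bond order of 1.42 for C7-C6 and a bond order of 1.32 for C2-C3. The two bonds to the hydrogen have a bond order of 0.43 for H8-C3 and a bond order of 0.47 for H8-C8.

The motion across the barrier is described by the saddle point's vibration, which has a single imaginary frequency of 1491i cm-1. H8-C3 makes up 48% of the stretching of the two forming and breaking bonds in the imaginary mode, and H8-C8 makes up 52% of the stretching of the two forming and breaking bonds in the imaginary mode. The path runs in one stage, and along the path H8-C8 and H8-C3 change together.

How far have the bonds come at the saddle point? H8-C3 stands at 46% of its change in bond order at the transition state, and H8-C8 stands at 51% of its change in bond order. The two forming and breaking bonds have made 48% of their change in bond order on average, with a synchronicity of 0.95 at the transition state. The remaining question is the position of the saddle point on the path. The blind forecast that the transition state would be central holds: this is a central transition state.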